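Read the drawing first: `C[C:7]#[N+:3][S-:5].CC(=O)c1ccc([C:4]#[CH:8])cc1>>CC(=O)c1ccc(-[c:4]2[c:7](C)[n:3][s:5][cH:8]2)cc1`. In the smaller partner, C7 carries a methyl group and is tied to N3, and N3 is tied to S5, with a formal plus charge on N3 and a formal minus charge on S5. In the other partner, C4 carries a benzene ring with an acetyl group para to the alkyne, and C8 is the open alkyne end with one hydrogen on it. Two bonds form, C7-C4 and S5-C8. The methyl-bearing carbon meets the aryl-bearing carbon, and the sulfur meets the open alkyne end. The product has a five-membered ring of three carbons, one nitrogen and one sulfur, with the methyl group and the aryl group on neighbouring carbons.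

The step drawn here, read from left to right, is a 1,3-dipolar cycloaddition of a nitrile sulfide to an alkyne.

From these structures the dipole should be a high-energy species with a fragile nitrogen-sulfur link. The forecaster expected the acetyl group to pull electron density out of the alkyne and make it a better partner for the sulfur end. The forecaster concluded that the barrier should sit toward the easy end for a dipolar addition. The forecaster reasoned that the step should trade two pi bonds for two sigma bonds and create a new six-electron ring from an unstable dipole. It expected a strongly downhill reaction.

A barrier needs its terms spelled out first, and here barriers are counted from the separated molecules; unless something else is named they are given in electronic energy, in the gas phase, at ωB97M-V/def2-TZVP//B3LYP-D3(BJ)/def2-SVP. The climb to the saddle point comes out as a barrier of 9.6 kcal/mol in electronic energy above the separated molecules at ωB97M-V/def2-TZVP//B3LYP-D3(BJ)/def2-SVP in the gas phase. The blind forecast of 11.0 kcal/mol for the barrier in electronic energy above the separated molecules at ωB97M-V/def2-TZVP//B3LYP-D3(BJ)/def2-SVP in the gas phase lies 1.4 kcal/mol over the calculated value and counts as a hit.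

That one saddle point carries a different figure with each method used to price it. Keeping the structures of the saddle point and of the minima on both sides as B3LYP-D3(BJ)/def2-SVP gave them, the barrier in electronic energy above the separated molecules in the gas phase is 5.5 kcal/mol at B3LYP-D3(BJ)/def2-SVP, 7.6 kcal/mol at B3LYP-D3(BJ)/def2-TZVP, 9.9 kcal/mol at M06-2X/6-311+G(d,p), 11.4 kcal/mol at ωB97X-D/def2-TZVP and 9.6 kcal/mol at ωB97M-V/def2-TZVP. Each of these can also be read as a shift from the level that supplied the structures. Set against B3LYP-D3(BJ)/def2-SVP, B3LYP-D3(BJ)/def2-TZVP//B3LYP-D3(BJ)/def2-SVP raises the barrier, counted from the separated molecules, by 2.1 kcal/mol, both in electronic energy in the gas phase. On the same footing, set against B3LYP-D3(BJ)/def2-SVP, M06-2X/6-311+G(d,p)//B3LYP-D3(BJ)/def2-SVP raises the barrier, counted from the separated molecules, by 4.4 kcal/mol, both in electronic energy in the gas phase. Likewise, set against B3LYP-D3(BJ)/def2-SVP, ωB97X-D/def2-TZVP//B3LYP-D3(BJ)/def2-SVP raises the barrier, counted from the separated molecules, by 5.9 kcal/mol, both in electronic energy in the gas phase.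

Where does the step lead? The path closes with a reaction energy in electronic energy between the minima at the two ends of the path at ωB97M-V/def2-TZVP//B3LYP-D3(BJ)/def2-SVP in the gas phase that comes to -79.0 kcal/mol. The same path also shows a reaction energy in electronic energy between the minima at the two ends of the path at B3LYP-D3(BJ)/def2-SVP in the gas phase that comes to -71.4 kcal/mol. The step delivers a reaction energy in electronic energy between the separate, relaxed molecules of the two sides at ωB97M-V/def2-TZVP//B3LYP-D3(BJ)/def2-SVP in the gas phase that comes to -84.6 kcal/mol. The blind forecast of -72.0 kcal/mol for the reaction energy in electronic energy between the separate, relaxed molecules of the two sides at ωB97M-V/def2-TZVP//B3LYP-D3(BJ)/def2-SVP in the gas phase lies 12.6 kcal/mol over the calculated value.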